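`CC[C@@:3]1(c2cc(F)cc(F)c2)[CH2:8][C:1](=O)[O:9]1>>CC[C:3](c1cc(F)cc(F)c1)=[O:9].O=[C:1]=[CH2:8]`

`CC[C@:3]1(c2ccc(Br)cc2)[CH2:8][C:1](=O)[O:9]1>>CC[C:3](c1ccc(Br)cc1)=[O:9].O=[C:1]=[CH2:8]`

The two reactions drawn here belong to one class: read from left to right, each is a [2+2] cycloreversion of a beta-lactone to a ketene and a carbonyl compound.

The 3,5-difluorophenyl member and the 4-bromophenyl member share the same core: a four-membered ring of C3, C8, C1 and O9. C3 carries an ethyl group and an aryl group. C8 is a plain methylene between C3 and C1. C1 is the lactone carbonyl carbon, and its carbonyl oxygen stands outside the ring. O9 is the ring oxygen, linking C1 back to C3.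

The bond changes are also the same in both. C8-C3 breaks and O9-C1 breaks. These are opposite sides of the ring, so the ring opens into two fragments. C8-C1 rises to a double bond, and C3-O9 rises to a double bond.

The one group that changes is the aryl group on C3. C3 loses a bond in the reaction, which places this group directly on a reacting atom. In the 3,5-difluorophenyl member, the aryl ring has two fluorines, both meta to C3. In the 4-bromophenyl member, it has one bromine, para to C3. These halogens stand on the aryl ring, outside the four-membered ring.

C1 and C8 end up in ketene, `C=C=O`, which both members give. C3 and O9 become the carbonyl group of an aryl ethyl ketone: `CCC(=O)c1cc(F)cc(F)c1` from the 3,5-difluorophenyl member and `CCC(=O)c1ccc(Br)cc1` from the 4-bromophenyl member.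

A gap is called only where it is larger than 1.0 kcal/mol; each structure is optimised at B3LYP-D3(BJ)/def2-SVP, and the harmonic frequencies are computed on it at the same level; every barrier below is computed at B3LYP-D3(BJ)/def2-SVP in the gas phase; a barrier means, for both members, the height above the reactant at its lowest located minimum; a free energy here means 298.15 K and an ideal gas at 1 atm for every molecule.

In electronic energy, the 3,5-difluorophenyl member has a barrier of 49.1 kcal/mol and the 4-bromophenyl member one of 47.9 kcal/mol; between the two lies a gap of 1.2 kcal/mol, the 4-bromophenyl member being the lower.

In free energy the calculation gives 46.0 kcal/mol for the 3,5-difluorophenyl member and 44.9 kcal/mol for the 4-bromophenyl member; between the two lies a gap of 1.1 kcal/mol, the 4-bromophenyl member being the lower.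

From electronic energy to free energy the 3,5-difluorophenyl member's barrier moves by -3.1 kcal/mol and the 4-bromophenyl member's by -3.0 kcal/mol: the gap (the 4-bromophenyl member's barrier less the 3,5-difluorophenyl member's) goes from -1.2 kcal/mol to -1.1 kcal/mol and so moves by 0.1 kcal/mol.

With 170 pairs of 138 reactions of this class counted, 3.4 kcal/mol is the median size of a barrier's move and 0.5 kcal/mol that of a gap's; eight of ten gaps move by 0.8 kcal/mol or less; where the gap is called in electronic energy, in 129 pairs, the order holds in free energy in 115, turns in none and is too close to call in 14; this pair is among those counted.

With a further pair of the class in view, the gap in free energy is usually found within 0.8 kcal/mol of the gap in electronic energy; against a gap's 0.5 kcal/mol, a barrier's own median move is 3.4 kcal/mol: twice as much or more; none of these numbers says how accurate the harmonic treatment is.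

This pair's gap moves by 0.1 kcal/mol, within the 0.8 kcal/mol that eight of ten keep; the 4-bromophenyl member has the lower barrier in electronic energy and in free energy alike: the order holds.

How often such an estimate holds was counted on some computed cases of the class; for further cases it may hold less often.

Outside that comparison, on the same geometries, the more reliable ωB97M-V/def2-TZVP gives electronic barriers of 55.7 kcal/mol for the 3,5-difluorophenyl member and 54.9 kcal/mol for the 4-bromophenyl member.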